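I start with the drawn structures. The first partner is `[CH2:3]=[N+:2]([O-:8])C1CC1`. Its N2 carries a cyclopropyl ring, a formal positive charge, the negatively charged O8 and the unsubstituted methylene carbon C3. The second partner is `C/[CH:7]=[CH:1]/C=O`. Its C1 bears the aldehyde group and its C7 bears a methyl group. The product is `C[C@@H:7]1[O:8][N:2](C2CC2)[CH2:3][C@H:1]1C=O`, a ring of five atoms. So C3-C1 forms and O8-C7 forms. C3-N2 drops to a single bond. C1-C7 drops to a single bond. The transition state is endo, with the aldehyde's carbonyl group s-cis to the reacting C1-C7 double bond.

How high is the climb? The forecaster reasoned that contact between the aldehyde group and the cyclopropyl group would cost something. It thought that the methyl group on C7 would add some hindrance at the oxygen end. The forecaster argued that giving up the conjugation of the enal and the delocalisation of the dipole should push the barrier up. For the reaction energy, the forecaster reasoned that trading two pi bonds for two sigma bonds should release energy, and it thought that the lost conjugation and the weak nitrogen-oxygen bond of the new ring would take some of that back.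

Now I need numbers, and a convention comes with them: barriers are counted from the separated molecules; unless something else is named they are given in electronic energy, in the gas phase, at ωB97M-V/def2-TZVP//B3LYP-D3(BJ)/def2-SVP. At the saddle point the calculation finds a barrier in electronic energy above the separated molecules at ωB97M-V/def2-TZVP//B3LYP-D3(BJ)/def2-SVP in the gas phase that comes to 8.0 kcal/mol. On that height, the blind forecast of 14.0 kcal/mol for the barrier in electronic energy above the separated molecules at ωB97M-V/def2-TZVP//B3LYP-D3(BJ)/def2-SVP in the gas phase came out 6.0 kcal/mol too high. Across the whole step I get a -31.8 kcal/mol reaction energy in electronic energy between the separate, relaxed molecules of the two sides at ωB97M-V/def2-TZVP//B3LYP-D3(BJ)/def2-SVP in the gas phase. The blind forecast of -29.0 kcal/mol for the reaction energy in electronic energy between the separate, relaxed molecules of the two sides at ωB97M-V/def2-TZVP//B3LYP-D3(BJ)/def2-SVP in the gas phase came out 2.8 kcal/mol too high.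

The same saddle point carries other numbers. I go through the kinds of energy in turn. Zero-point energy comes next: going from electronic energy to electronic energy with zero-point energy at B3LYP-D3(BJ)/def2-SVP in the gas phase raises the barrier, counted from the separated molecules, by 1.7 kcal/mol. The enthalpy version is a barrier in enthalpy above the separated molecules at ωB97M-V/def2-TZVP//B3LYP-D3(BJ)/def2-SVP in the gas phase that comes to 9.0 kcal/mol. Then the free energy, where I have a barrier in free energy (harmonic, 1 atm) above the separated molecules at ωB97M-V/def2-TZVP//B3LYP-D3(BJ)/def2-SVP in the gas phase that comes to 22.7 kcal/mol. With the other treatment of the low modes I read a barrier in free energy (low modes after Grimme, 1 atm) above the separated molecules at ωB97M-V/def2-TZVP//B3LYP-D3(BJ)/def2-SVP in the gas phase that comes to 23.1 kcal/mol. One choice remains. The standard state of a free energy for dissolved species is a fixed concentration of one mole per litre in place of a fixed gas pressure. With that state the calculation has a barrier in free energy (harmonic, 1 M) above the separated molecules at ωB97M-V/def2-TZVP//B3LYP-D3(BJ)/def2-SVP in the gas phase that comes to 20.8 kcal/mol.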